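At the reactant end of the path, before any bond has started to change, two molecules stand intact, each with all its drawn bonds in place. The reaction runs `[CH2:8]=[CH2:6].C[C:1](=[O:5])[O:2][OH:4]>>[CH2:8]1[CH2:6][O:4]1.C[C:1]([OH:5])=[O:2]`.

The step drawn here, read from left to right, is an epoxidation of an alkene by a peracid (the Prilezhaev reaction).

What are the two molecules on the left? The first, `[CH2:8]=[CH2:6]`, is ethene: C8 and C6 are joined by a double bond. The second, `C[C:1](=[O:5])[O:2][OH:4]`, is peracetic acid. Its C1 carries a methyl group, a double bond to O5 and a single bond to O2. O2 is bonded to O4, and O4 carries H4.

What do the reacting atoms bear? C8 and C6 each carry two hydrogens, and neither has any substituent, so the two carbons of the alkene carry the same groups as drawn. On the peracid side, the methyl group stands on C1, next to O2 and O5. O4 has just two neighbours, O2 and H4. The labels mark six atoms in all, and the hydrogens on C8 and C6 and the methyl group stay in place from one side of the reaction to the other.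

What stands on the right? The product `[CH2:8]1[CH2:6][O:4]1` is oxirane, a three-membered ring of C8, C6 and O4. The product `C[C:1]([OH:5])=[O:2]` is acetic acid, with the former H4 now on O5 and with O2 as the carbonyl oxygen on C1.

Which bonds form? There are three: C8-O4 and C6-O4 close the ring on the one oxygen atom, and H4-O5 is the new bond that gives the acid its hydroxyl group.

Which bonds break? There are two: O4-H4 and O4-O2. O4 thus gives up both of its neighbours in the peracid and ends bonded to the two carbons.

Which bonds change in order alone? C8-C6 drops to a single bond, and so does C1-O5, while O2-C1 rises to a double bond. The two oxygens on C1 therefore exchange their roles: O5 starts as the carbonyl oxygen and ends as the hydroxyl oxygen, and O2 ends as the carbonyl oxygen.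

How far a bond has come means the share that it has made of its change in Wiberg bond order between the path's two ends; energies are electronic, at B3LYP-D3(BJ)/def2-SVP, in the gas phase, counted from the complex of the two partners.

20.7 kcal/mol up to the saddle point, -56.9 kcal/mol from end to end of the path.

The saddle point has C8-O4 at 2.02 Å (bond order 0.36), C6-O4 at 2.04 Å (bond order 0.35), H4-O5 at 1.56 Å (bond order 0.19), O4-H4 at 1.02 Å (bond order 0.68) and O4-O2 at 1.86 Å (bond order 0.51).

There the several forming and breaking bonds have come 32% of their way on the mean; in its class, 120 steps computed alike, the median is 28% and eight of ten lie between 23% and 32%: this step lies at the upper edge of that span, within a point of its end.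

Of these steps the half with a reaction energy of -52.6 kcal/mol or under has its saddle points at a median of 27%, the other half at 29%: in this class the bonds have come less far at the saddle points of the more downhill steps; this step is of the more downhill half.

Three classes computed alike, in the order of their median reaction energies, each with that median and with the median of how far the bonds have come at its saddle points: this step's class, 120 steps: -52.6 kcal/mol, 28%; a 4 pi electrocyclic ring closure of a pentadienyl cation, 43 steps: -19.5 kcal/mol, 29%; a retro-Diels-Alder loss of an alkyne from a 7-oxanorbornadiene to a furan, 90 steps: +11.2 kcal/mol, 60%.

Eight of ten or more of the steps of this step's class keep within 5 points of its median; allow for as much on a next step of the class; less far the more downhill that next step is.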